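`[C-:4]#[O+:6].C[N:1](C)[C:2](=O)O`

The bonds you have to make are C4-C2 and N1-C4, and the bond you have to break is N1-C2, in this reaction: `[C-:4]#[O+:6].C[N:1](C)[C:2](=O)O>>C[N:1](C)[C:4](=[O:6])[C:2](=O)O`. The class of this step gathers steps that start from two molecules, drawn from a public data set and recomputed alike, in each of which, as here, a carbon-carbon bond forms, a carbon-nitrogen bond forms, a carbon-nitrogen bond breaks and a carbon-oxygen triple bond becomes a double bond. The sorting looks at the changing bonds and at which of them share an atom, at nothing beyond in the molecules; the members hold up to 10 non-hydrogen atoms.

What are the two molecules? One is carbon monoxide, with C4 bound to O6 by a triple bond, a formal negative charge on C4 and a formal positive charge on O6. The other is dimethylcarbamic acid. What sits at its reacting atoms? N1 carries two methyl groups besides C2, and C2 carries a carbonyl oxygen and a hydroxyl group besides N1. You will find a hydrogen on neither of these two atoms. How many atoms do you need to follow? Four are labelled: N1, C2, C4 and O6. At the saddle point three of the four form a ring, and the fourth lies outside it. And what is new in the product? C4 now stands between N1 and C2 and bears O6 as a carbonyl oxygen, with both formal charges gone. N1 is now the nitrogen of a dimethylamide group, and C2 is the carbon of a carboxylic acid group, bound directly to that amide carbon.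

The geometries come from B3LYP-D3(BJ)/def2-SVP; the barriers, electronic energies in the gas phase, count from the separated molecules. This step's barrier is 56.5 kcal/mol at B3LYP-D3(BJ)/def2-SVP and 64.1 kcal/mol at ωB97M-V/def2-TZVP: it moves by +7.6 kcal/mol. In its class, 68 steps computed alike, the same change comes to +8.7 kcal/mol in the median and to between +6.4 kcal/mol and +11.5 kcal/mol in eight of ten: this step lies inside that span. For a next step of this class computed alike, add the class's median to its barrier at B3LYP-D3(BJ)/def2-SVP and allow 2.8 kcal/mol either way for the barrier at ωB97M-V/def2-TZVP: it held in eight of ten or more of these steps. Taken as it is, this step's barrier at B3LYP-D3(BJ)/def2-SVP misses the one at ωB97M-V/def2-TZVP by 7.6 kcal/mol; the sum with the median, 65.2 kcal/mol, is 1.1 kcal/mol off, within the allowance. This step is itself among the 68 steps counted.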